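`Clc1cccc([N:7]=[N+:3]=[N-:6])c1.CO/[CH:4]=[CH:2]/C`

Two bonds have to be made, N7-C2 and N6-C4, and none is drawn as breaking. Drawn out, the step is `Clc1cccc([N:7]=[N+:3]=[N-:6])c1.CO/[CH:4]=[CH:2]/C>>CO[C@H:4]1[N:6]=[N:3][N:7](c2cccc(Cl)c2)[C@@H:2]1C`. Two drawn double bonds end up single: N7-N3 drops to a single bond and C2-C4 drops to a single bond. N6-N3 is drawn double on both sides. As drawn, from left to right, this step is a 1,3-dipolar cycloaddition of an azide to an alkene.

Reading the partners atom by atom, for later me. The azide `Clc1cccc([N:7]=[N+:3]=[N-:6])c1` has its three nitrogens in a chain on a benzene ring: N7 is bonded to the ring, N3 in the middle carries the formal plus charge, and N6 at the end carries the formal minus charge. The chlorine sits meta to the chain. The partner `CO/[CH:4]=[CH:2]/C` has a carbon-carbon double bond with a methoxy group on C4 and a methyl group on C2, the two groups drawn trans across it. In the product `CO[C@H:4]1[N:6]=[N:3][N:7](c2cccc(Cl)c2)[C@@H:2]1C`, N7 is joined to C2 and N6 is joined to C4. So each end of the nitrogen chain picks up one alkene carbon. The ring of the product as drawn has five atoms. Its three nitrogens stay in a row, N7 keeps the aryl group, C4 keeps the methoxy group and C2 keeps the methyl group.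

Conventions for everything below: energies are given in electronic energy at B3LYP-D3(BJ)/def2-SVP in the gas phase and a barrier is counted from the complex of the two partners, unless something else is named. Also, the charges are IAO charges and the bond orders are of Wiberg's kind, in the IAO basis. The path has a single stage.

Where does the transition state lie? The transition state comes at 42% of the stretch of the path in which the bonds change. How long are N7-C2 and N6-C4 at that point, and how high is the energy there? 42% of the way along the stretch of the path in which the bonds change, the electronic energy at B3LYP-D3(BJ)/def2-SVP in the gas phase lies 22.2 kcal/mol above the complex of the two partners; N7-C2 measures 2.16 Å (bond order 0.31), N6-C4 measures 2.17 Å (0.34). The climb comes out as a 22.2 kcal/mol barrier at B3LYP-D3(BJ)/def2-SVP in the gas phase, in electronic energy, above the complex of the two partners. Beside it stands a 26.9 kcal/mol barrier at ωB97M-V/def2-TZVP//B3LYP-D3(BJ)/def2-SVP in the gas phase, in electronic energy, above the complex of the two partners. How far have the two forming bonds come at that point? Early or late is judged here by the bond orders: on average the two forming bonds have come 34% of their way at the transition state (early under 40%, late over 60%), which makes it early; the place on the way, in per cent of the stretch, is a second measure.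

Then look again at N7-C2 and N6-C4. 74% of the way along the stretch of the path in which the bonds change, the electronic energy at B3LYP-D3(BJ)/def2-SVP in the gas phase lies 9.5 kcal/mol above the complex of the two partners; N7-C2 measures 1.84 Å (bond order 0.69), N6-C4 measures 1.80 Å (0.73). The path goes on beyond the point at 74% of that stretch: the energy there is still 30.4 kcal/mol above the minimum at the product end of the path. The step has a reaction energy of -20.9 kcal/mol at B3LYP-D3(BJ)/def2-SVP in the gas phase, in electronic energy, between the minima at the two ends of the path.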